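`C[N:5]=[N+:4]=[N-:6].C/[CH:7]=[CH:3]\[N+](=O)[O-]`

Same in both reactions: the partner `C/[CH:7]=[CH:3]\[N+](=O)[O-]`, with its nitro group on C3 and its methyl group on C7, and a chain of three nitrogens, N5, N4 and N6, that adds across the C7-C3 double bond. The methyl case, with labels on the reacting atoms: `C[N:5]=[N+:4]=[N-:6].C/[CH:7]=[CH:3]\[N+](=O)[O-]>>C[N:5]1[N:4]=[N:6][C@H:3]([N+](=O)[O-])[C@@H:7]1C`. N5-C7 forms, N6-C3 forms, and a five-membered ring closes.

The one thing changed is the group on N5: methyl in `C[N:5]=[N+:4]=[N-:6]`, 4-cyanophenyl in `N#Cc1ccc([N:5]=[N+:4]=[N-:6])cc1`. That puts the change directly on a reacting atom. N6, at the other end of the chain, carries no group in either reaction.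

Open points for later me. How high is the barrier with each group? What happens at the transition state to N5-C7, the new bond at the changed atom? What happens to N6-C3? Where does each reaction end up?

One convention before any energy: unless the sentence names something else, read every energy as electronic energy at ωB97M-V/def2-TZVP on geometries from B3LYP-D3(BJ)/def2-SVP in the gas phase and every barrier as measured from the separated molecules. In the calculation, with the group on N5 swapped, from the methyl member to the 4-cyanophenyl member the barrier in electronic energy above the separated molecules at ωB97M-V/def2-TZVP//B3LYP-D3(BJ)/def2-SVP in the gas phase goes up by 1.4 kcal/mol, from 16.8 kcal/mol to 18.2 kcal/mol.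

Now the transition states. Start at the changed atom: in the optimised structures, N5-C7 at the transition state of the methyl member, 2.06 Å, is shorter than that bond at the transition state of the 4-cyanophenyl member, 2.11 Å. Then the unsubstituted end of the chain, again as computed: N6-C3 at the transition state of the 4-cyanophenyl member, 2.12 Å, is shorter than that bond at the transition state of the methyl member, 2.20 Å.

Next, the two forming bonds set against each other inside each member. In the methyl member, N5-C7 at the transition state of the methyl member, 2.06 Å, is shorter than N6-C3, 2.20 Å. In the 4-cyanophenyl member, N5-C7 at the transition state of the 4-cyanophenyl member, 2.11 Å, and N6-C3, 2.12 Å, are about the same.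

Lengths are one measure and progress in bond order is another. A note on terms: by bond order is meant the Wiberg bond order in the IAO basis, at B3LYP-D3(BJ)/def2-SVP. Progress along the two new bonds comes out like this in the calculation: at the transition state of the 4-cyanophenyl member, N5-C7 and N6-C3 are about equally far along. The two members are about the same in the share of its change in bond order that N5-C7 has made and the share of its change in bond order that N6-C3 has made, all at the transition state. As for position along the path, the transition state is early in both members.

Then where the step ends, at the ring products `C[C@H]1[C@@H]([N+](=O)[O-])N=NN1C` and `C[C@@H]1[C@H]([N+](=O)[O-])N=NN1c1ccc(C#N)cc1`: the reaction energy in electronic energy between the separate, relaxed molecules of the two sides at ωB97M-V/def2-TZVP//B3LYP-D3(BJ)/def2-SVP in the gas phase for the 4-cyanophenyl member, -28.3 kcal/mol, is higher than that for the methyl member, -31.1 kcal/mol.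

Does the N6-C3 distance at the transition state go along with the barrier in this pair?

In this pair the lower barrier in electronic energy above the separated molecules at ωB97M-V/def2-TZVP//B3LYP-D3(BJ)/def2-SVP in the gas phase goes with the longer N6-C3 distance at the transition state.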